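`C[C@H](C1CC1)[c:5]1[n:7][s:9][c:4](=O)[o:1]1`

Start with the ring carbon C5: it carries the one side chain, a carbon bearing a methyl group, a hydrogen and a cyclopropyl ring. O1 and N7 are the ring neighbours of C5, and S9 is joined to N7. C4 is the carbonyl carbon, sitting between O1 and S9 and holding its carbonyl oxygen. The five-membered ring runs C5, N7, S9, C4, O1. The step as drawn: `C[C@H](C1CC1)[c:5]1[n:7][s:9][c:4](=O)[o:1]1>>C[C@H](C1CC1)[C:5]#[N+:7][S-:9].O=[C:4]=[O:1]`.

The step drawn here, read from left to right, is a loss of carbon dioxide from a 1,3,4-oxathiazol-2-one to a nitrile sulfide.

In it C5-O1 and S9-C4 break, C5-N7 rises to a triple bond, and C4-O1 rises to a double bond in the carbon dioxide that leaves. The three atoms C5, N7 and S9 remain as one chain, still carrying the side chain on C5.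

From the structures alone, a forecaster expected both ring bonds to break in a single transition state. It reasoned that breaking a strong carbon-oxygen single bond and a carbon-sulfur bond should cost a great deal. It argued that the departure of carbon dioxide should keep the climb below that of a simple bond homolysis. The forecaster expected the formation of very stable carbon dioxide to help the reaction along. It thought that giving up a closed-shell ring for a high-energy dipole would offset that gain. It concluded that the fragmentation should cost energy overall.

The next question is how high the climb goes. Barriers are counted from the reactant at its lowest located minimum; unless something else is named they are given in electronic energy, in the gas phase, at ωB97M-V/def2-TZVP//B3LYP-D3(BJ)/def2-SVP. The calculation arrives at a barrier of 39.0 kcal/mol in electronic energy above the reactant at its lowest located minimum at ωB97M-V/def2-TZVP//B3LYP-D3(BJ)/def2-SVP in the gas phase. The blind forecast of 33.0 kcal/mol for the barrier in electronic energy above the reactant at its lowest located minimum at ωB97M-V/def2-TZVP//B3LYP-D3(BJ)/def2-SVP in the gas phase came out 6.0 kcal/mol too low.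

The minimum at the reactant end of the path is a starting point of its own, and the count from there gives a barrier of 38.9 kcal/mol in electronic energy above the minimum at the reactant end of the path at ωB97M-V/def2-TZVP//B3LYP-D3(BJ)/def2-SVP in the gas phase.

Now keep the geometries and swap the method. With the saddle point and the minima on both sides kept as optimised at B3LYP-D3(BJ)/def2-SVP, the barrier in electronic energy above the reactant at its lowest located minimum in the gas phase comes to 32.5 kcal/mol at B3LYP-D3(BJ)/def2-SVP, 33.2 kcal/mol at B3LYP/6-31G(d), 33.0 kcal/mol at B3LYP-D3(BJ)/6-31G(d), 36.0 kcal/mol at ωB97X-D/6-311+G(d,p) and 39.0 kcal/mol at ωB97M-V/def2-TZVP. Shift by shift, in electronic energy in the gas phase, the change from B3LYP-D3(BJ)/def2-SVP to B3LYP/6-31G(d)//B3LYP-D3(BJ)/def2-SVP moves the barrier, counted from the reactant at its lowest located minimum, by 0.7 kcal/mol, which counts as about the same. Next, in electronic energy in the gas phase, the change from B3LYP-D3(BJ)/def2-SVP to B3LYP-D3(BJ)/6-31G(d)//B3LYP-D3(BJ)/def2-SVP moves the barrier, counted from the reactant at its lowest located minimum, by 0.5 kcal/mol, which counts as about the same. Then, in electronic energy in the gas phase, the change from B3LYP-D3(BJ)/def2-SVP to ωB97X-D/6-311+G(d,p)//B3LYP-D3(BJ)/def2-SVP raises the barrier, counted from the reactant at its lowest located minimum, by 3.5 kcal/mol.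

Solvent comes last. Going from the gas phase to the SMD (solvation model based on density) continuum model of toluene at B3LYP-D3(BJ)/def2-SVP, in electronic energy, lowers the barrier, counted from the reactant at its lowest located minimum, by 1.2 kcal/mol. Switching the medium, going from the gas phase to a conductor-like polarizable continuum model of acetonitrile at B3LYP-D3(BJ)/def2-SVP, in electronic energy, lowers the barrier, counted from the reactant at its lowest located minimum, by 2.0 kcal/mol. Switching the model, going from the gas phase to the SMD (solvation model based on density) continuum model of acetonitrile at B3LYP-D3(BJ)/def2-SVP, in electronic energy, lowers the barrier, counted from the reactant at its lowest located minimum, by 2.3 kcal/mol.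

That leaves where the step leads. The path ends with a reaction energy of 17.4 kcal/mol in electronic energy between the minima at the two ends of the path at ωB97M-V/def2-TZVP//B3LYP-D3(BJ)/def2-SVP in the gas phase. Its own geometry level gives a reaction energy of 9.9 kcal/mol in electronic energy between the minima at the two ends of the path at B3LYP-D3(BJ)/def2-SVP in the gas phase. The step also carries a reaction energy of 22.0 kcal/mol in electronic energy between the separate, relaxed molecules of the two sides at ωB97M-V/def2-TZVP//B3LYP-D3(BJ)/def2-SVP in the gas phase. The blind forecast of 8.0 kcal/mol for the reaction energy in electronic energy between the separate, relaxed molecules of the two sides at ωB97M-V/def2-TZVP//B3LYP-D3(BJ)/def2-SVP in the gas phase came out 14.0 kcal/mol too low.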